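`CC(C)/[C:3](C)=[S+:8]/[O-:1].CC(=O)[C:7]#[CH:6]`

Two carbon groups stand on C3 of the sulfine `C/[C:3](=[S+:8]\[O-:1])C(C)C`, a methyl group and an isopropyl group, and the third neighbour of C3 is S8, joined to it by a double bond. S8 carries a formal positive charge, and its other neighbour, O1, carries a formal negative charge. The atoms C3, S8 and O1 thus form an open chain of three atoms, with a carbon at one end and an oxygen at the other. The second partner, `[CH:6]#[C:7]C(C)=O`, is a terminal alkyne: C6 bears one hydrogen, C7 bears an acetyl group, and a triple bond joins C6 to C7. The reaction as drawn is `CC(C)/[C:3](C)=[S+:8]/[O-:1].CC(=O)[C:7]#[CH:6]>>CC(=O)[C:7]1=[CH:6][O:1][S:8][C@:3]1(C)C(C)C`.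

Each end of the chain finds an alkyne carbon in the product. C3 is joined to C7, the carbon with the acetyl group, and O1 is joined to C6, the carbon with the hydrogen. Two bonds form, C3-C7 and O1-C6. The product holds a ring of five atoms, in the sequence C3, S8, O1, C6, C7, with sulfur and oxygen as neighbours. C3-S8 drops to a single bond, and C7-C6 drops to a double bond inside that ring. S8-O1 is drawn as a single bond on both sides, and the formal charges on S8 and O1 are absent from the product as drawn. C3 now has four different neighbours, the methyl group, the isopropyl group, S8 and C7, and the product is drawn with one configuration at this centre. At the transition state the reacting atoms form a ring of five atoms.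

No structure was relaxed in a solvent: each number there rests on single points at the gas-phase geometries and is set against the gas phase; energies are electronic, at B3LYP-D3(BJ)/def2-SVP, the barrier counted from the complex of the two partners; 0.5 kcal/mol or less counts as about the same. In the calculation, this ring closure has a barrier of 15.3 kcal/mol in the gas phase. Acetonitrile lowers the barrier by 0.1 kcal/mol in the conductor-like model and lowers it by 0.4 kcal/mol in SMD: both count as about the same as in the gas phase. Toluene leaves the barrier unchanged to the tenth of a kcal/mol in the conductor-like model and lowers it by 0.2 kcal/mol in SMD: both count as about the same as in the gas phase. Acetonitrile and toluene leave the barrier about where the other does, 0.1 kcal/mol apart, both in the conductor-like model. By charge is meant the IAO charge. The labelled atoms are O1, C3, C6, C7 and S8 as drawn: C3-C7 and O1-C6 are the new bonds, C3-S8 drops to a single bond, C7-C6 drops to a double bond, and S8-O1 links the sulfur to the oxygen on both sides. The labelled atoms bear 0.48 e less charge, whatever its sign, at the transition state than at the reactant end of the path. Take 100 steps computed alike whose labelled atoms bear over 0.10 e less charge, signs aside, at the transition state: acetonitrile in the conductor-like model lowers the barrier in 31 of them, leaves it about the same in 36 and raises it in 33; this step is among the 36 with about the same barrier; in SMD acetonitrile leaves this step's barrier about the same. Oxidised sulfur needs a larger basis than def2-SVP. On the same geometries the more reliable ωB97M-V/def2-TZVP gives this step a gas-phase barrier of 24.3 kcal/mol.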